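`Brc1ccc(-c2ccc([C:7]3=[CH:10][C:2](=[O:3])[C:4](=[O:6])[O:5]3)cc2)cc1`

The bonds that have to be broken are O5-C4 and C4-C2, in the reaction `Brc1ccc(-c2ccc([C:7]3=[CH:10][C:2](=[O:3])[C:4](=[O:6])[O:5]3)cc2)cc1>>Brc1ccc(-c2ccc([C:7]([CH:10]=[C:2]=[O:3])=[O:5])cc2)cc1.[C-:4]#[O+:6]`. The step drawn here, read from left to right, is a loss of carbon monoxide from a furan-2,3-dione to an alpha-oxoketene. No new pair of atoms becomes bonded in this step. The reactant holds a five-membered ring of C7, C10, C2, C4 and O5, with O5 as its one ring oxygen. C4 carries the exocyclic oxygen O6 and stands between C2 and O5; C2 carries the exocyclic oxygen O3 and stands between C4 and C10, which places two carbonyl groups on adjacent ring atoms. C10 bears one hydrogen and is joined to C7 by the ring's carbon-carbon double bond. C7 is bonded to O5 and bears the aryl substituent, a benzene ring linked para to a second benzene ring, which carries bromine para to that link. With O5-C4 and C4-C2 broken, C4 leaves with O6 alone, as the diatomic product, whose drawing has a triple bond between C4 and O6, a formal negative charge on C4 and a formal positive charge on O6. O5-C7 rises to a double bond, and C7 is then a ketone carbon between the aryl ring and C10. C10-C7 drops to a single bond. C2-C10 rises to a double bond, and C2, now bonded to C10 and O3 alone, is the central carbon of the ketene unit. Nothing was optimised in a solvent model: the gas-phase geometries are kept, and the energy in such a model is computed on them as they are; as its zero a barrier has the reactant at its lowest located minimum; barriers are told in electronic energy, at B3LYP-D3(BJ)/def2-SVP. From the gas phase to a conductor-like polarizable continuum model of acetonitrile this step's barrier goes from 28.6 kcal/mol to 32.2 kcal/mol: the change of medium shifts the barrier by +3.6 kcal/mol. Looking at all 368 counted steps of this class, a median shift of +3.1 kcal/mol is found, and a span of +1.8 kcal/mol to +3.7 kcal/mol for eight of ten; this step is one of the counted; it lies within that span. With a further step of the class in view, the class's rule gives that step's barrier in the conductor-like model of acetonitrile as the one in the gas phase plus 3.1 kcal/mol, plus or minus 1.3 kcal/mol (so far does the span reach from its median); such a margin leaves the continuum model's own error aside. This step's barrier by the rule is 28.6 kcal/mol plus 3.1 kcal/mol, which is 31.7 kcal/mol, beside 32.2 kcal/mol computed in the conductor-like model of acetonitrile, so that 0.5 kcal/mol lies between the two, inside the margin; with nothing added the gap would be 3.6 kcal/mol.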